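How far apart do the barriers of this step lie in two kinds of calculation, and what do I allow for on a next step of its class?

Take the reaction as drawn, `C[CH:3](O[C:6](=O)[OH:7])[CH:8]=O>>C[CH:3]1O[C:6]1=O.O=[CH:8][OH:7]`, and look at the groups around its reacting atoms: C3 bears a methyl group, a hydrogen and an ester oxygen, C8 beside it is an aldehyde carbon, and C6 is a carbonyl carbon that bears the hydroxyl oxygen O7. In this step, as in every member of its class, a carbon-carbon bond forms, a carbon-oxygen bond forms, a carbon-carbon bond breaks and a carbon-oxygen bond breaks; the members are steps that start from one molecule, all from two public data sets and recomputed here. The sorting looks at the changing bonds and at which of them share an atom, at nothing beyond in the molecule; the members hold up to 10 non-hydrogen atoms.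

The reactant is a propanal whose C3 carries a monoester of carbonic acid through that ester oxygen, which links C3 to C6. C3-C8 breaks and C6-O7 breaks, while C3-C6 and C8-O7 form. At the saddle point C3, C6, O7 and C8 make up a ring of four atoms. One product, `C[CH:3]1O[C:6]1=O`, is a lactone with a new three-membered ring of C3, the ester oxygen and C6. The other product, `O=[CH:8][OH:7]`, is formic acid, in which C8 now bears the hydroxyl group of O7.

Geometries from B3LYP-D3(BJ)/def2-SVP; on them electronic energies in the gas phase, barriers from the minimum at the reactant end of the path. From B3LYP-D3(BJ)/def2-SVP to ωB97M-V/def2-TZVP this step's barrier goes from 94.1 kcal/mol to 93.6 kcal/mol: by -0.5 kcal/mol. Its class, 95 steps computed alike, has a median of +4.9 kcal/mol for that change, with eight of ten from +1.5 kcal/mol to +8.1 kcal/mol: this step lies under the lower end of that span. The barrier at ωB97M-V/def2-TZVP of a next step computed alike is estimated by its barrier at B3LYP-D3(BJ)/def2-SVP with the class's median added, give or take 3.4 kcal/mol: eight of ten or more of the counted steps lay inside. On this step itself the barrier at B3LYP-D3(BJ)/def2-SVP lies 0.5 kcal/mol from the one at ωB97M-V/def2-TZVP; the median added brings it to 99.0 kcal/mol, 5.4 kcal/mol away: outside the allowance; here the barrier at B3LYP-D3(BJ)/def2-SVP taken as it is lies nearer than the sum. This step is itself among the 95 steps counted.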